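`C[C:7](C)=[N+:3](c1c(F)c(F)c(F)c(F)c1F)[BH3-:1]`

H1-C7 and B1-H1 are the bonds that have to be made and broken in `C[C:7](C)=[N+:3](c1c(F)c(F)c(F)c(F)c1F)[BH3-:1]>>C[CH:7](C)[N:3](c1c(F)c(F)c(F)c(F)c1F)[BH2:1]`. H1-C7 is new on the product side, and B1-H1 is gone from it.

As drawn, from left to right, this step is a hydride shift from boron to carbon in the Lewis adduct of a borane and an imine. The step starts from the Lewis adduct of the borane and the imine, and the B-N bond stays; the saddle point and the path are computed here for that adduct alone, in the gas phase.

What is the molecule on the left? Its imine carbon, C7, carries two methyl groups and is joined by a double bond to N3. N3 carries a pentafluorophenyl ring and B1, and it bears the formal positive charge. The ring carbon bound to N3 has no fluorine, and each of the other five ring carbons carries one fluorine atom. B1 carries three hydrogen atoms, H1 among them, and it bears the formal negative charge.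

What is the molecule on the right? It is an uncharged aminoborane. C7 carries its two methyl groups, the former H1 and N3, and this makes the group on N3 an isopropyl group. B1 carries two hydrogen atoms and N3. N3 carries B1, C7 and the pentafluorophenyl ring, and both N3 and B1 are formally neutral.

Which atom changes its partner, and what becomes of the double bond on the left? H1 passes from B1 to C7, and C7-N3 drops to a single bond.

Only the level of the energy changes: the geometries are those of B3LYP-D3(BJ)/def2-SVP; by reaction energy is meant the difference between the reactant and the product, each at its lowest located minimum; electronic energies in the gas phase are used throughout. From B3LYP-D3(BJ)/def2-SVP to B3LYP-D3(BJ)/def2-TZVP this step's reaction energy goes from -27.0 kcal/mol to -25.1 kcal/mol: the reaction energy shifts by +1.9 kcal/mol. Over 90 counted steps of this class, the median shift is +1.3 kcal/mol and eight of ten fall between +0.9 kcal/mol and +1.6 kcal/mol; among those counted, this step lies over that span. For a further step of this class, the reaction energy at B3LYP-D3(BJ)/def2-TZVP is estimated as the one at B3LYP-D3(BJ)/def2-SVP plus 1.3 kcal/mol, give or take 0.4 kcal/mol (how far the span above reaches from its median); it is the shift's spread that the margin measures: how near either level comes to the true value is another matter. Applied to this step, the rule turns -27.0 kcal/mol into -25.7 kcal/mol (plus 1.3 kcal/mol); at B3LYP-D3(BJ)/def2-TZVP the calculation gives -25.1 kcal/mol, 0.6 kcal/mol away, outside the margin.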